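`O=[C:8]=[CH:2]Cl.CCO[CH:9]=[CH2:3]`

Chlorine sits on C2 of the ketene `O=[C:8]=[CH:2]Cl`, the carbon next to the carbonyl carbon C8, and an ethoxy group sits on C9 of the alkene `CCO[CH:9]=[CH2:3]`, the carbon next to the methylene end C3. The product side is the single molecule `CCO[C@@H:9]1[C@@H:2](Cl)[C:8](=O)[CH2:3]1`. The step drawn here, read from left to right, is a [2+2] cycloaddition of a ketene with an alkene to a cyclobutanone. Two bonds are new on the product side: C2-C9 joins the chlorine-bearing carbon of the ketene to the ethoxy-bearing carbon of the alkene, and C8-C3 joins the carbonyl carbon to the methylene end. The drawn double bonds of the two reactants change as well: C2-C8 drops to a single bond, and C3-C9 drops to a single bond. No atom leaves either molecule. The product ring holds four carbon atoms. In the product, C2 and C9 are stereocentres, each drawn with a defined configuration. The two reaction energies told here are taken between the separate, relaxed molecules of the two sides, as the product side's energy less the reactant side's; a single level serves throughout, B3LYP-D3(BJ)/def2-SVP in the gas phase, for geometries and harmonic frequencies too; in this class two molecules become one; each species counts as an ideal gas at 1 atm, 298.15 K. For this step the calculation gives a reaction energy of -32.3 kcal/mol in electronic energy and of -16.3 kcal/mol in free energy: its correction is +16.0 kcal/mol. By itself the entropy term is +13.5 kcal/mol: of two molecules' translation and rotation only one molecule's is left in the product; the rest of the correction, +2.5 kcal/mol, is zero-point energy and thermal enthalpy. Class aside, over 22,021 computed steps in which two molecules become one, none larger than 28 non-hydrogen atoms, the correction has a median of +18.1 kcal/mol, and four in five lie between +16.1 kcal/mol and +19.7 kcal/mol; a step of an unknown class can go by this: add 18.1 kcal/mol to its electronic reaction energy, give or take 2.0 kcal/mol. That margin comes from the classes counted, most of them cycloadditions, and does not hold for every class: many steps that join two molecules add only about 15 kcal/mol. Narrowed to this class (85 counted steps) the median correction is +17.1 kcal/mol and four in five fall between +16.0 kcal/mol and +18.3 kcal/mol; this step's own correction lies at the lower end of that range. To estimate the reaction energy in free energy of a further step of this class, add 17.1 kcal/mol to its electronic reaction energy and allow 1.2 kcal/mol (how far that range reaches from its median); both margins are on the correction between the two kinds of energy, neither on the level's own error. On this step, by the count of molecules alone, -32.3 kcal/mol plus 18.1 kcal/mol gives -14.2 kcal/mol, 2.1 kcal/mol from the computed -16.3 kcal/mol: outside the count's margin of 2.0 kcal/mol. The class's rule, worked likewise: -32.3 kcal/mol plus 17.1 kcal/mol gives -15.2 kcal/mol, 1.1 kcal/mol from the computed -16.3 kcal/mol, inside the class's margin of 1.2 kcal/mol; the nearer estimate is the class's.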